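`C[C:7](=O)[O:5][N-:2][C:4](=[O:8])[c:6]1cccc(C#N)c1`

At the reactant end of the path the anion is still whole. Its formal negative charge sits on N2, and N2 has two neighbours: O5, which carries the acetyl group through C7, and the carbonyl carbon C4. C4 bears O8 and is joined to C6, a carbon of the benzene ring. The ring also carries a cyano group, meta to C6, and that group stands outside every bond drawn to change.

The step as drawn is `C[C:7](=O)[O:5][N-:2][C:4](=[O:8])[c:6]1cccc(C#N)c1>>C[C:7](=O)[O-:5].N#Cc1ccc[c:6]([N:2]=[C:4]=[O:8])c1`. As drawn, from left to right, this step is a Lossen rearrangement of an O-acyl hydroxamate anion to an isocyanate and a carboxylate ion.

Reading the two sides against each other, C6-N2 forms, C6-C4 breaks and N2-O5 breaks. Each of these three bonds touches N2 or C6. The ring carbon C6 moves from C4 to N2, O5 goes off with the acetyl group as the carboxylate ion, and C4-N2 rises to a double bond. C4, N2 and O8 stay together in the isocyanate.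

Two conventions come in here, ahead of any number. Unless something else is named, an energy here is an electronic energy at B3LYP-D3(BJ)/ma-def2-SVP (with p functions on hydrogen) in a conductor-like polarizable continuum model of water, and a barrier is counted from the minimum at the reactant end of the path; the geometries were optimised in that medium too. Further, the charges are IAO charges and the bond orders are of Wiberg's kind, in the IAO basis.

Where does the transition state lie? The transition state comes at 41% of the stretch of the path in which the bonds change. For the bonds at N2 and C6, at 41% of the stretch of the path in which the bonds change the electronic energy at B3LYP-D3(BJ)/ma-def2-SVP (with p functions on hydrogen) in a conductor-like polarizable continuum model of water is 29.1 kcal/mol above the minimum at the reactant end of the path, with C6-N2 at 1.91 Å (bond order 0.37), C6-C4 at 1.64 Å (0.63), N2-O5 at 2.15 Å (0.25). How far have the bond changes come there? Judged by how far the bond changes have come at the transition state, 47% on average (under 40% early, over 60% late), the transition state is central; the per cent of the stretch says where it lies on the way, which is another measure.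

How high is the climb from the anion to that saddle point? The calculation finds a barrier in electronic energy above the minimum at the reactant end of the path at B3LYP-D3(BJ)/ma-def2-SVP (with p functions on hydrogen) in a conductor-like polarizable continuum model of water that comes to 29.1 kcal/mol. Beside it stands a barrier in electronic energy above the minimum at the reactant end of the path at ωB97M-V/def2-TZVP//B3LYP-D3(BJ)/ma-def2-SVP (with p functions on hydrogen) in a conductor-like polarizable continuum model of water that comes to 32.6 kcal/mol.

The energy is one matter, the sequence of the three bonds another. The path runs in one stage. Within that single stage, do the bonds change together or one after the other? Along the path C6-N2 lags behind N2-O5, and along the path N2-O5 changes before C6-C4. N2-O5 is half changed at 31% of the stretch of the path in which the bonds change; C6-N2 is half changed at 51% of that stretch; C6-C4 is half changed at 50% of that stretch.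

And how do the two bonds at C6 compare at the saddle point? C6-C4 and C6-N2 are about equally far along at the transition state.

On the far side of the barrier, what lengths do C6-N2, C6-C4 and N2-O5 reach? At 98% of the stretch of the path in which the bonds change the electronic energy at B3LYP-D3(BJ)/ma-def2-SVP (with p functions on hydrogen) in a conductor-like polarizable continuum model of water is 12.9 kcal/mol below the minimum at the reactant end of the path, with C6-N2 at 1.43 Å (bond order 0.96), C6-C4 at 2.12 Å (0.05), N2-O5 at 2.67 Å (0.01).

At 98% of that stretch the path is not yet at its end: the energy there lies 19.3 kcal/mol above the minimum at the product end of the path. The calculation gives a reaction energy of -32.2 kcal/mol in electronic energy between the minima at the two ends of the path at B3LYP-D3(BJ)/ma-def2-SVP (with p functions on hydrogen) in a conductor-like polarizable continuum model of water.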